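The bonds to be made and broken are read off the drawn step: `O(CC)C(=O)c1[nH]c2c(c1[CH:5]=[O:4])ccc(Cl)c2.[N:3]1([C:9]2CCOC[CH:11]=2)CCC[C@H]1[C:10]([OH:2])=O>>C1C/[C:9]([C@H:11]([C@H:5](c2c(C(=O)OCC)[nH]c3cc(ccc32)Cl)[OH:4])CO1)=[N+:3]1\[C@@H](CCC1)[C:10]([O-:2])=O`. C5-C11 forms, O4-H2 forms, and H2-O2 breaks.

The drawing shows an addition of a proline enamine to an aldehyde.

What sits on the reacting atoms? C5 is the aldehyde carbon, double-bonded to O4 and attached to a five-membered ring that holds a nitrogen bearing hydrogen. A neighbouring carbon of that ring carries the ester group. C11 belongs to the enamine double bond, in a six-membered ring that holds one oxygen. Its partner C9 bears N3, the nitrogen of the five-membered proline ring. H2 sits on O2, in the acid group around C10, and that group stands on the ring carbon next to N3.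

What else do the drawings demand? C9-C11 turns into a single bond, N3-C9 turns into a double bond, and C5-O4 becomes a single bond. The product carries a positive formal charge on N3 and a negative one on O2.

How close are C5 and C11 in the transition structure? The computed structure has a C5-C11 length of 1.98 Å at the saddle, and the product has C5-C11 measuring 1.57 Å at the end of the path.

Where does H2 stand between O2 and O4? O4-H2 at the transition state, 1.45 Å, is longer than H2-O2, 1.05 Å. In the reactant the computation finds H2-O2 measuring 0.98 Å at the reactant end of the path, and the product has O4-H2 at 0.99 Å at the path's end.

How far have these bonds changed at the saddle point? A word on the next numbers: bond orders are of Wiberg's kind, computed with GFN2-xTB. The forming bonds have a C5-C11 bond order of 0.42 at the transition state and an O4-H2 bond order of 0.19. The breaking bond has an H2-O2 bond order of 0.64.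

What of the bonds around them? The enamine double bond shows a C9-C11 bond order of 1.32, and its link to nitrogen shows an N3-C9 bond order of 1.39. The aldehyde group has a C5-O4 bond order of 1.42, and the acid group has an O2-C10 bond order of 1.25.

The geometries and energies were obtained with a neural network potential named OrbMol v2. Here, barriers count from the two partners' complex, as gas-phase free energy (Grimme's treatment of low modes, at 298 K and 1 atm), where nothing else is named.

How high is the saddle point? The calculation finds a barrier of 20.6 kcal/mol. The path began from one starting conformer.

Where does the product lie? For the whole step the computation finds a reaction energy of 8.9 kcal/mol, between the path's two minima. The potential imitates ωB97M-V with def2-TZVPD. A shift fitted to DFT on similar steps lowered the energy of the saddle point by three tenths of a kcal/mol.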